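The groups on and next to the reacting atoms can be read straight off the drawing of the step: `COC(=O)[C:6]1=[CH:9][C@@H:5]2[C@@H](OC)[C@H](C)[C@H:7]1[O:3][C:8]2=O>>COC(=O)[C:6]1=[CH:7][C@@H](C)[C@H](OC)[CH:5]=[CH:9]1.O=[C:8]=[O:3]`. As drawn, from left to right, this step is a retro-Diels-Alder loss of carbon dioxide from the bicyclic adduct of a 2-pyrone and an alkene.

C5 and C7 are the two bridgeheads of the bicycle, each carrying one hydrogen, and three bridges of two atoms join them. One bridge is the lactone unit: C5 is bonded to the carbonyl carbon C8, C8 to the ring oxygen O3, and O3 to C7. Another bridge is the carbon-carbon double bond between C9 and C6. C9 bears one hydrogen and stands next to C5, while C6 bears the methyl ester group and stands next to C7. The remaining bridge is a pair of saturated ring carbons: the one on C5 bears a methoxy group, and the one on C7 bears a methyl group.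

Two bonds break: C5-C8, which joins a bridgehead to the lactone carbonyl carbon, and C7-O3, which joins the other bridgehead to the ring oxygen. C8 departs with O3 and its carbonyl oxygen as carbon dioxide, `O=[C:8]=[O:3]`, and O3-C8 rises to a double bond. The carbon ring that remains is `COC(=O)[C:6]1=[CH:7][C@@H](C)[C@H](OC)[CH:5]=[CH:9]1`, a ring of six carbons. In it, C5-C9 rises to a double bond, C6-C7 rises to a double bond, and C9-C6 drops to a single bond. C5 and C7 are now alkene carbons, each bearing one hydrogen.

Electronic energies in the gas phase, barriers from the reactant at its lowest located minimum; both levels on geometries from B3LYP-D3(BJ)/def2-SVP. This step's barrier is 31.8 kcal/mol at B3LYP-D3(BJ)/def2-SVP and 38.2 kcal/mol at ωB97M-V/def2-TZVP: it moves by +6.4 kcal/mol. Eight of ten of the 244 steps of its class computed alike show a move between +6.3 kcal/mol and +7.3 kcal/mol, with a median of +6.9 kcal/mol: this step lies inside that span. For a next step of this class computed alike: add the class's median to the barrier at B3LYP-D3(BJ)/def2-SVP and allow for 0.6 kcal/mol: in eight of ten or more of these steps the sum lay that near the barrier at ωB97M-V/def2-TZVP. This step's own barriers, 31.8 kcal/mol at B3LYP-D3(BJ)/def2-SVP and 38.2 kcal/mol at ωB97M-V/def2-TZVP, differ by 6.4 kcal/mol; once the median is added the distance is 0.5 kcal/mol (the sum: 38.7 kcal/mol): within the allowance. This step belongs to the 244 steps counted.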